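What could the forecaster see? It was given the drawn structures, the bonds that change, the level and the medium, and it was given no number from the calculation. The step as drawn is `C[C-:5](C)/[NH+:2]=[N:4]/O.[CH4:7]>>C[C:5](C)([NH:2][NH:4]O)[CH3:7]`. Partner A is `C[C-:5](C)/[NH+:2]=[N:4]/O`, which bears N2, N4 and C5, and partner B is `[CH4:7]`, which bears H7 and C7. C5 carries two methyl groups and a formal negative charge, N2 carries a formal positive charge, and N4 carries a hydroxyl group. The new bonds are C5-C7 and N4-H7, and C7-H7 breaks.

What would such a change cost? The forecaster reasoned that C7-H7 would be strong, apolar and shielded. It argued that C7 would offer no accepting orbital of low energy. The forecaster concluded that this reluctant partner would set the barrier, and it guessed a figure for it.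

Where would the saddle point lie? The forecaster thought that turning a charged dipole into an ordinary neutral molecule would release energy and pull the transition state away from the product. It reasoned that the hard cleavage of C7-H7 would push the transition state toward the product. The forecaster judged that the two pulls would balance and that the transition state would be central. It expected C5-C7 to trail the hydrogen transfer and stay long, and it guessed a distance for that bond and for N4-H7.

The first thing to establish is the height of the climb. What follows is electronic energy at ωB97M-V/def2-TZVP on geometries from B3LYP-D3(BJ)/def2-SVP in the gas phase wherever nothing else is named, with each barrier counted from the complex of the two partners. The calculation gives a 45.7 kcal/mol barrier in electronic energy above the complex of the two partners at ωB97M-V/def2-TZVP//B3LYP-D3(BJ)/def2-SVP in the gas phase. The blind forecast of 50.0 kcal/mol for the barrier in electronic energy above the complex of the two partners at ωB97M-V/def2-TZVP//B3LYP-D3(BJ)/def2-SVP in the gas phase came out 4.3 kcal/mol too high. What of the overall change between the two ends? Next comes a reaction energy in electronic energy between the minima at the two ends of the path at ωB97M-V/def2-TZVP//B3LYP-D3(BJ)/def2-SVP in the gas phase that comes to -26.9 kcal/mol.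

How long are the bonds at the top of the climb? The optimised structure has C5-C7 at 2.40 Å at the transition state. The forecast of 2.25 Å for C5-C7 came out 0.15 Å too short, which counts as a hit. The second distance is N4-H7 at 1.22 Å. The forecast of 1.35 Å for N4-H7 came out 0.13 Å too long. For scale, the path ends with C5-C7 at 1.54 Å at the product end of the path and N4-H7 at 1.02 Å. The bond that breaks runs from C7-H7 at 1.10 Å at the reactant end of the path to C7-H7 at 1.50 Å at the transition state.

Distances alone leave open how much bonding has changed, and which way the electrons have moved. Charges are IAO charges and bond orders are Wiberg bond orders in the IAO basis, at B3LYP-D3(BJ)/def2-SVP. The frontier orbitals come up for inspection here: the gap from the HOMO of partner B to the LUMO of partner A at B3LYP-D3(BJ)/def2-SVP, 10.6 eV, is larger than the gap from the HOMO of partner A to the LUMO of partner B at B3LYP-D3(BJ)/def2-SVP, 6.3 eV. As for the charge itself, partner A has given up 0.12 e of charge at the transition state, and partner B has taken up 0.12 e of charge at the transition state.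

How far has each bond come? C5-C7 stands at 34% of its change in bond order at the transition state, while N4-H7 stands at 60% of its change in bond order. For the bond that breaks, C7-H7 stands at 60% of its change in bond order, and on average the three forming and breaking bonds stand at 52% of their change in bond order. The blind forecast that the transition state would be central holds: the saddle point is central.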